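In `C/[CH:4]=[CH:8]\[CH2:1][O:2]/[CH:3]=[CH:9]/c1cccnc1` the oxygen O2 links a three-atom arm and a two-atom arm. On one side it holds the methylene carbon C1, which is bonded to C8, and C8 is doubly bonded to C4, the carbon that bears a methyl group. On the other side O2 is bonded to C3, which is doubly bonded to C9, and C9 carries the pyridyl ring.

Which bonds have to change to reach `C[C@H:4]([CH:8]=[CH2:1])[C@H:9](c1cccnc1)[CH:3]=[O:2]`? The two arm ends are joined, so C9-C4 forms, and O2-C1 breaks. C3-O2 rises to a double bond and gives the aldehyde group. C1-C8 rises to a double bond and gives the vinyl group. C9-C3 drops to a single bond, and C8-C4 drops to a single bond. C4 and C9 become neighbouring stereocentres, one with the methyl group and one with the pyridyl ring.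

What shape does the saddle point take? There the reacting atoms form a ring of six atoms, and the optimised structure is a boat. The saddle point and the minima on both sides were located at B3LYP-D3(BJ)/def2-SVP; any other level enters as an energy evaluated on those structures.

How high is the barrier, and how does its value depend on the level that is asked? A convention comes before any value: unless something else is named, an energy here is an electronic energy at B3LYP-D3(BJ)/def2-SVP in the gas phase, and a barrier is counted from the reactant at its lowest located minimum.

For the climb to the boat saddle point, keeping the structures of the saddle point and of the minima on both sides as B3LYP-D3(BJ)/def2-SVP gave them, the barrier in electronic energy above the reactant at its lowest located minimum in the gas phase is 29.7 kcal/mol at B3LYP-D3(BJ)/def2-SVP, 36.3 kcal/mol at ωB97M-V/def2-TZVP and 34.6 kcal/mol at ωB97X-D/6-311+G(d,p).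

What does the step return once the aldehyde is made? At the geometry's own level the calculation finds a -11.1 kcal/mol reaction energy in electronic energy between the separate, relaxed molecules of the two sides at B3LYP-D3(BJ)/def2-SVP in the gas phase. The second level yields a -14.6 kcal/mol reaction energy in electronic energy between the separate, relaxed molecules of the two sides at ωB97M-V/def2-TZVP//B3LYP-D3(BJ)/def2-SVP in the gas phase. The third level yields a -15.7 kcal/mol reaction energy in electronic energy between the separate, relaxed molecules of the two sides at ωB97X-D/6-311+G(d,p)//B3LYP-D3(BJ)/def2-SVP in the gas phase.

How do the two other barriers stand against that of the geometry's own level? Set against B3LYP-D3(BJ)/def2-SVP, ωB97M-V/def2-TZVP//B3LYP-D3(BJ)/def2-SVP raises the barrier, counted from the reactant at its lowest located minimum, by 6.6 kcal/mol, both in electronic energy in the gas phase. Set against B3LYP-D3(BJ)/def2-SVP, ωB97X-D/6-311+G(d,p)//B3LYP-D3(BJ)/def2-SVP raises the barrier, counted from the reactant at its lowest located minimum, by 5.0 kcal/mol, both in electronic energy in the gas phase.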